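Let us take this case from the side of somebody who has only the drawing. What could the forecaster see? The reactant `[H]/N=[C:8](\C)[NH:9][C:5](O)=[O:1]`, the product `[H]/N=[C:8](\C)[O:1]/[C:5](O)=[N:9]\[H]`, the list of bonds that change, and what was asked. What could it not see? Any number from the calculation.

Read the drawing yourself. In the reactant C8 is bonded to N9, N9 is bonded to C5, and C5 carries a double bond to O1. In the product C8 is bonded to O1. So C8-O1 forms and N9-C8 breaks. N9-C5 rises to a double bond, and C5-O1 drops to a single bond. How many atoms take part? Four: C8, N9, C5 and O1, and at the transition state they form a ring of four atoms.

Now the forecast. The forecaster reasoned that the hydrogen on N9 stays put, so that no proton relay would help. It reasoned that the four atoms would have to close a cramped ring with no outside group taking part. The forecaster held that the reactant would be stabilised by delocalisation of the lone pair on N9, and it thought that the product would be the weaker side. On the height, the forecaster concluded that the barrier should be high, and it thought that the methyl and hydroxyl groups would ease it somewhat. The forecaster argued that the transition state should look like the product, so it expected a late one. The new bond to oxygen was expected to be fairly short, and the bond to nitrogen was expected to be stretched past its normal length.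

What does the saddle point look like? The calculation gives C8-O1 at 1.86 Å and N9-C8 at 1.95 Å at the transition state. To speak of how far each bond has changed you need a convention: charges are IAO charges and bond orders are Wiberg bond orders in the IAO basis, at B3LYP-D3(BJ)/def2-SVP on the data set's geometries. The calculation gives a bond order of 0.41 for C8-O1 at the transition state and a bond order of 0.40 for N9-C8. On how far each has come: C8-O1 stands at 39% of its change in bond order, and N9-C8 stands at 65% of its change in bond order. For the pair as one figure: the two forming and breaking bonds have made 52% of their change in bond order on average.

How high is it? A word on conventions: what follows is electronic energy at B3LYP-D3/TZVP in the gas phase wherever nothing else is named, with each barrier counted from the reactant as the data set optimised it on its own. The energies are the RGD1 data set's own, at B3LYP-D3/TZVP; the set assigned the saddle point to this reaction with a trained classifier and reports no path followed from it at a DFT level; bond orders and charges are ours, at B3LYP-D3(BJ)/def2-SVP on the data set's geometries. The calculation gives a barrier of 66.7 kcal/mol in electronic energy at B3LYP-D3/TZVP in the gas phase (above the reactant as the data set optimised it on its own). Between the two sides it gives a reaction energy of 25.2 kcal/mol in electronic energy at B3LYP-D3/TZVP in the gas phase (between the molecules of the two sides, each as the data set optimised it on its own). For the back reaction it gives a 41.6 kcal/mol reverse barrier in electronic energy at B3LYP-D3/TZVP in the gas phase (above the product as the data set optimised it on its own).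

Now go through the verdicts one by one. On the new bond: the blind forecast of 1.78 Å for C8-O1 at the transition state came out 0.08 Å too short, which counts as a hit. On the breaking bond: the forecast of 1.92 Å for N9-C8 came out 0.03 Å too short, which counts as a hit. On the position of the saddle point: the blind forecast that the transition state would be late does not hold: this is a central transition state. On the height: the blind forecast of 38.0 kcal/mol for the barrier in electronic energy at B3LYP-D3/TZVP in the gas phase (above the reactant as the data set optimised it on its own) came out 28.7 kcal/mol too low.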